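`CO[C-:8]([CH:4]=[CH2:6])[N+:5]#[C:9]C>>CO[C:8]1=[CH:4][CH2:6][C:9](C)=[N:5]1`

`CC(=O)c1ccc([C-:8]([CH:4]=[CH2:6])[N+:5]#[C:9]C)cc1>>CC(=O)c1ccc([C:8]2=[CH:4][CH2:6][C:9](C)=[N:5]2)cc1`

Read from left to right, both reactions drawn here are of one class: each is a 1,5-electrocyclisation of a C-vinyl nitrile ylide.

What stays the same in both reactions is the working part of the molecule, a row of five atoms. C6 is a methylene end, double-bonded to C4. C4 is joined to C8, which carries the formal negative charge. C8 is joined to N5, which carries the formal positive charge, and N5 is triple-bonded to C9, which bears a methyl group. Each reactant is thus a nitrile ylide with a vinyl group on C8.

In the methoxy member and the 4-acetylphenyl member alike, the two ends of that row meet: C9-C6 is the new bond, and it closes the ring. No bond breaks. C4-C6 drops to a single bond, and C8-C4 rises to a double bond. C9 and N5, triple-bonded in the reactant, are double-bonded in the product.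

The one group that is changed sits on C8. The methoxy member has a methoxy group there, attached through its oxygen. The 4-acetylphenyl member has a benzene ring there, with an acetyl group at the ring position opposite C8. C8 lies two bonds from C6 by way of C4, two bonds from C9 by way of N5, and is one end of the new double bond.

Each product is a neutral molecule with a five-membered ring that holds one nitrogen and two double bonds. Around that ring run C8, C4, C6, C9 and N5, with the varied group on C8, a methylene at C6 and the methyl group on C9.

Every barrier below is an electronic energy at B3LYP-D3(BJ)/def2-SVP; for either member a barrier is the height above the reactant at its lowest located minimum; the energies in both media rest on the geometries optimised in the gas phase; two barriers that lie 1.0 kcal/mol or less apart count as too close to call.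

The barriers in the gas phase are 10.1 kcal/mol for the methoxy member and 11.7 kcal/mol for the 4-acetylphenyl member: the two lie 1.6 kcal/mol apart, and the methoxy member has the lower barrier.

In a conductor-like polarizable continuum model of acetonitrile the calculation gives 9.9 kcal/mol for the methoxy member and 11.6 kcal/mol for the 4-acetylphenyl member, a gap of 1.7 kcal/mol with the methoxy member as the lower.

Going from the gas phase to the conductor-like model of acetonitrile, the barrier of the methoxy member moves by -0.2 kcal/mol, that of the 4-acetylphenyl member by -0.1 kcal/mol; the gap between the two, counted as the 4-acetylphenyl member's barrier less the methoxy member's, changes from +1.6 kcal/mol to +1.7 kcal/mol, by 0.1 kcal/mol.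

Taking the counted pairs of the class together, 117 pairs of 104 reactions, the same change of medium moves a barrier by 0.3 kcal/mol in the median and a pair's gap by 0.3 kcal/mol, sizes without sign; eight of ten gaps move by 0.5 kcal/mol or less; among the 58 pairs with a called gap in the gas phase the order is the same in the conductor-like model of acetonitrile for 49, the other way round for none and too close to call for 9; the count takes in this pair too.

With a further pair of the class in view, the gap in the gas phase carries over to the conductor-like model of acetonitrile as it is, within 0.5 kcal/mol in eight cases of ten; a barrier's own median move, 0.3 kcal/mol, does not exceed a gap's 0.3 kcal/mol; these numbers are on the change of medium alone, not on how true the continuum model is.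

This pair's gap moves by 0.1 kcal/mol, within the allowance of 0.5 kcal/mol; the order of the two holds, with the methoxy member the lower in the gas phase as in the conductor-like model of acetonitrile.

How often such an estimate holds was counted on some computed cases of the class; for further cases it may hold less often.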